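`N#CC[C:6]#[N+:5][S-:4].C1C[C:3](=[O:1])CCO1`

A methylene bearing a cyano group sits on C6 of the first molecule, and two ring methylenes flank the carbonyl carbon C3 of the second: `N#CC[C:6]#[N+:5][S-:4].C1C[C:3](=[O:1])CCO1>>N#CC[C:6]1=[N:5][S:4][O:1][C:3]12CCOCC2`. As drawn, from left to right, this step is a 1,3-dipolar cycloaddition of a nitrile sulfide to a carbonyl group. This way round is one of two ways in which these two partners could add; calculation alone does not settle which way such partners take in an experiment. In `N#CC[C:6]#[N+:5][S-:4]`, C6 is triple-bonded to N5, which bears a positive charge, and N5 is bonded to S4, which bears a negative charge. The partner `[O:1]=[C:3]1CCOCC1` is a six-membered ring ketone, with O1 as its carbonyl oxygen and an ether oxygen in the ring opposite C3. Two bonds form: C6-C3 and S4-O1. The C6-N5 bond drops to a double bond, and the C3-O1 bond drops to a single bond. The product `N#CC[C:6]1=[N:5][S:4][O:1][C:3]12CCOCC2` carries no formal charge on N5 or S4. The atoms C6, N5, S4, O1 and C3 make up a new five-membered ring, and C3 is the one atom it shares with the six-membered ring. Every barrier here is an electronic energy at B3LYP-D3(BJ)/def2-SVP; no structure was relaxed in a solvent model: each such model acts on the gas-phase geometries as they are; a barrier is counted from the separated molecules. This step's barrier is 14.1 kcal/mol in the gas phase and 16.5 kcal/mol in a conductor-like polarizable continuum model of toluene; that makes a shift of +2.4 kcal/mol. With 52 steps of this class counted, this change of medium moves the barrier by +1.9 kcal/mol in the median; +1.2 kcal/mol to +2.7 kcal/mol covers eight of ten steps; this step, itself not counted, lies within that span; the remark given above for this step is of the kind for which most steps were kept out of such counts. When a further step of the class is taken up, to get the barrier in the conductor-like model of toluene, add 1.9 kcal/mol to the one in the gas phase; the margin on that is 0.8 kcal/mol (so far does the span reach from its median); the margin is as wide as the shift scatters in the class and says nothing of a model's accuracy. On the present step 14.1 kcal/mol plus 1.9 kcal/mol comes out at 16.0 kcal/mol; the barrier computed in the conductor-like model of toluene is 16.5 kcal/mol, and that leaves 0.5 kcal/mol, inside the margin; the barrier in the gas phase, left as it is, lies 2.4 kcal/mol from the value computed in the conductor-like model of toluene.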